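Start with the groups at the reacting atoms, as the reaction is drawn: `C[C@@H:7]1[CH:4]=[C:8](C(F)(F)F)[CH2:9][C:5]1=[O:2]>>C/[CH:7]=[CH:4]\[C:8](C(F)(F)F)=[CH2:9].[C-:5]#[O+:2]`. As drawn, from left to right, this step is a cheletropic loss of carbon monoxide from a cyclic ketone to a diene. What is the reactant? It is a five-membered ring of C7, C4, C8, C9 and C5, where C5 is the ketone carbon, double-bonded to O2. What are the neighbours of that carbonyl carbon? One is C7, a ring carbon bearing a methyl group and one hydrogen. The other is C9, a methylene carbon. The ring's one carbon-carbon double bond is C4-C8: C4 carries a hydrogen, and C8 carries the trifluoromethyl group and is bonded to C9. Which bonds change? Two bonds break, C7-C5 and C9-C5, and both belong to the carbonyl carbon. C5 leaves with O2 as carbon monoxide. C5-O2, double in the ketone, is drawn triple in carbon monoxide, with a negative charge on C5 and a positive charge on O2. What do the four remaining carbons become? They form an open chain: C7-C4 rises to a double bond, C8-C9 rises to a double bond, and C4-C8 drops to a single bond. C9 is now a methylene end. Both barriers count from the reactant at its lowest located minimum, at B3LYP-D3(BJ)/def2-SVP, with geometries and harmonic frequencies of that level, as an ideal gas at 298.15 K and 1 atm; in this class one molecule passes through the saddle point. To the electronic barrier are added the changes in zero-point energy and thermal enthalpy and the entropy term, which is minus the temperature times the change in entropy. -3.8 kcal/mol: that is the correction of this step, whose barrier is 56.6 kcal/mol in electronic energy and 52.8 kcal/mol in free energy. A lone molecule gives up neither its translation nor much of its rotation on the way up, so the entropy term stays small: -1.7 kcal/mol. -3.0 kcal/mol is the median correction over 386 of the class's steps, and -3.6 kcal/mol to -2.4 kcal/mol holds four in five of them; the step told here lies under that range. With only the electronic barrier of a further step in hand: take off 3.0 kcal/mol, keep 0.6 kcal/mol as margin; at least four of five counted steps lay inside. Tried on this step: 56.6 kcal/mol with 3.0 kcal/mol taken off comes to 53.6 kcal/mol; the calculation gives 52.8 kcal/mol: 0.8 kcal/mol off, outside the margin.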